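`O=[S@@:6]1[CH2:1][C:8](Br)=[CH:3][CH2:7][O:4]1`

Reading the ring first: bromine sits on C8, next to the methylene carbon C1, and C1 is bonded to S6. S6 carries a doubly bonded oxygen outside the ring and is drawn as a stereocentre. The other methylene carbon, C7, is bonded to the ring oxygen O4, and C3 carries one hydrogen. The reaction as drawn: `O=[S@@:6]1[CH2:1][C:8](Br)=[CH:3][CH2:7][O:4]1>>O=[S:6]=[O:4].Br[C:8](=[CH2:1])[CH:3]=[CH2:7]`. The step drawn here, read from left to right, is a retro-hetero-Diels-Alder loss of sulfur dioxide from a sultine to a diene.

The left side is one molecule, a six-membered ring of S6, C1, C8, C3, C7 and O4. The right side is two molecules: sulfur dioxide, which holds S6 and O4, and the open four-carbon diene C1, C8, C3, C7. Two bonds break: C1-S6 and C7-O4. C1-C8 and C3-C7 each rise to a double bond. O4-S6 also rises to a double bond. C8-C3 drops to a single bond.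

A reaction energy is the difference between the separate, relaxed molecules of the two sides; both levels are run on one set of geometries, from B3LYP-D3(BJ)/def2-SVP; all energies are electronic energies in the gas phase. This step's reaction energy reads 8.8 kcal/mol at B3LYP/def2-SVP and 15.0 kcal/mol at B3LYP-D3(BJ)/def2-SVP; that is a shift of +6.2 kcal/mol. In this class, with 326 steps counted, the same change of level shifts the reaction energy by +7.7 kcal/mol in the median, by +6.0 kcal/mol to +8.9 kcal/mol in eight of ten; this step is among those counted and lies inside that span. For a further step of this class, add 7.7 kcal/mol to its reaction energy at B3LYP/def2-SVP to estimate the one at B3LYP-D3(BJ)/def2-SVP, give or take 1.7 kcal/mol, as far as that span reaches from the median; what the margin covers is the shift's spread among the counted steps, not the error of either level. Worked on this step, 8.8 kcal/mol plus 7.7 kcal/mol makes 16.5 kcal/mol; at B3LYP-D3(BJ)/def2-SVP the calculation gives 15.0 kcal/mol, a gap of 1.5 kcal/mol, inside the margin. Oxidised sulfur needs a larger basis than def2-SVP. B3LYP-D3(BJ)/def2-SVP puts this step's reaction energy too high: on the same geometries ωB97M-V/def2-TZVP gives +9.0 kcal/mol.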